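Start with what the drawing lets you read, the reaction itself: `C[C:2]1=[CH:6][CH2:8][CH:4]=[C:5](C(F)F)[CH2:10]1>>C[c:2]1[cH:6][cH:8][cH:4][c:5](C(F)F)[cH:10]1.[H][H]`. Which carbons give up a hydrogen? They are C8 and C10, the two ring methylene carbons of the reactant `C[C:2]1=[CH:6][CH2:8][CH:4]=[C:5](C(F)F)[CH2:10]1`, with H8 on C8 and H10 on C10 as the named hydrogens. What stands on those two carbons? Each carries its two hydrogens and its two ring neighbours, and that is all. And what stands next to them? C10 lies between C2, which bears the methyl group, and C5, which bears the difluoromethyl group. C8 lies between C6 and C4, and each of these two carbons bears one hydrogen. The two substituted carbons are both neighbours of C10, and from C8 you walk two ring bonds to reach either of them.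

As drawn, from left to right, this step is a loss of dihydrogen from a cyclohexa-1,4-diene to an arene.

What does the reactant look like as a whole? It is a six-membered carbon ring with two ring double bonds, drawn between C2 and C6 and between C4 and C5. C8 and C10 are three ring bonds apart, whichever way round the ring you go. What comes out? You get the arene `Cc1cccc(C(F)F)c1`, in which the same six carbons make up a benzene ring, and dihydrogen `[H][H]`.

Which bonds change as drawn? H8-C8 breaks, C10-H10 breaks, and H8-H10 forms. That makes two bonds broken and one bond made, all in the same step. Follow H8 and H10: each starts on its own carbon, and they end bonded to each other, as one molecule apart from the ring. What becomes of the ring bonds? C8-C6, C8-C4, C2-C10 and C10-C5 are drawn single in the reactant, C6-C2 and C5-C4 are drawn double, and in the arene each of them stands in the benzene ring. What stays where it was? The methyl group stays on C2 and the difluoromethyl group stays on C5, from the reactant through to the arene. C8 and C10 each keep one hydrogen, and in the arene every ring carbon bears either one hydrogen or one of the two groups.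

A bond's progress is the share made of its change in Wiberg bond order from end to end of the path; the energies, electronic, in the gas phase, at B3LYP-D3(BJ)/def2-SVP, count from the minimum at the reactant end of the path. This step's barrier is 48.2 kcal/mol and its reaction energy +0.6 kcal/mol. At the saddle point H8-H10 measures 1.02 Å (bond order 0.43), H8-C8 measures 1.52 Å (bond order 0.45) and C10-H10 measures 1.50 Å (bond order 0.46). On the mean the three forming and breaking bonds have come 49% of their way at the saddle point; the 113 steps of its class computed alike show a median of 48%, eight of ten between 46% and 48%: this step lies at the upper edge of that span, within a point of its end. Halved at the median of their reaction energies, -2.4 kcal/mol, these steps show a median of 47% at the saddle points of the more downhill half and of 48% in the other half: within a point of each other: in this class the two halves do not part; this step is of the less downhill half. Its class beside two others computed alike, in the order of their median reaction energies; each gives that median and the median of how far the bonds have come at the saddle points: a 1,3-dipolar cycloaddition of a nitrile imine to an imine, 42 steps: -52.4 kcal/mol, 21%; a 1,3-dipolar cycloaddition of a diazo compound to a carbonyl group, 71 steps: -10.6 kcal/mol, 42%; this step's class, 113 steps: -2.4 kcal/mol, 48%. Within 2 points of the median of this step's class: there lie eight of ten or more of its steps, and so much a next step of the class has to allow for.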